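`COC(C)(C)[C:3]#[CH:5].C[S:8][OH:9]>>COC(C)(C)[C:3](=[CH2:5])[S@@:8](C)=[O:9]` is the methoxy member; `CC(C)(c1cccc(Cl)c1)[C:3]#[CH:5].C[S:8][OH:9]>>CC(C)(c1cccc(Cl)c1)[C:3](=[CH2:5])[S@@:8](C)=[O:9]` is the 3-chlorophenyl member.

Each of the two reactions drawn here, read from left to right, is a syn addition of a sulfenic acid to an alkyne over five centres, giving the vinyl sulfoxide.

Same in both: the sulfenic acid partner, with a methyl group on S8, and S8 bonded to O9, which carries H9. Same in both too: the alkyne is terminal, with C5 carrying its own hydrogen and C3 bonded to a carbon that holds two methyl groups. Note for later: this carbon stays out of the bond changes, and the one difference between the members is the fourth group on it.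

Bond changes, identical for both members: C5-H9 forms, C3-S8 forms and O9-H9 breaks. H9 ends up on C5, and sulfur ends up on C3. C5-C3 is drawn triple in the alkyne and double in the product. The sulfur-oxygen bond is drawn single in the acid and double in the product.

The changed group, then. In the methoxy member, an oxygen bearing a methyl group is bonded to the carbon next to C3. In the 3-chlorophenyl member, that carbon holds a benzene ring instead, with chlorine meta to the attachment point. Either way the group is on no reacting atom: its attachment atom is two bonds from C3 and three from C5.

Products: vinyl sulfoxides. C5 is now a terminal methylene, and C3 carries the sulfinyl sulfur, with its methyl group and O9, plus the untouched carbon with its two methyl groups and the changed group.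

Gaps of 1.0 kcal/mol or less are left uncalled; the barriers are given at B3LYP-D3(BJ)/def2-SVP, in the gas phase, all of them; the two barriers have the same kind of zero: the separated molecules; the geometries come from B3LYP-D3(BJ)/def2-SVP for both kinds of energy, the harmonic frequencies from the same level; for the free energies every molecule counts as an ideal gas at 1 atm and 298.15 K; two freely moving molecules have become one body at the saddle point, which trades translation and rotation for vibration, and the free energy counts this trade where the electronic energy does not.

In electronic energy the calculation gives 4.5 kcal/mol for the methoxy member and 3.2 kcal/mol for the 3-chlorophenyl member: the 3-chlorophenyl member has the lower barrier, by 1.3 kcal/mol.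

In free energy one finds a barrier of 16.5 kcal/mol for the methoxy member and of 15.8 kcal/mol for the 3-chlorophenyl member; at 0.7 kcal/mol apart the two are too close to call.

Between electronic energy and free energy the two barriers move by +12.0 kcal/mol (the methoxy member) and +12.6 kcal/mol (the 3-chlorophenyl member); with its sign, as the 3-chlorophenyl member's barrier less the methoxy member's, the gap reads -1.3 kcal/mol and then -0.7 kcal/mol: a move of 0.6 kcal/mol.

With 274 pairs of 197 reactions of this class counted, by size, the median move is 10.3 kcal/mol for a barrier and 0.3 kcal/mol for a gap, and eight gaps of ten move by 0.7 kcal/mol or less; 119 of the pairs have a gap that is called in electronic energy: in free energy the order is kept in 101 of these, turned round in none and too close to call in 18; this pair is among those counted.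

When a further pair of the class is taken up, take the gap in electronic energy as the estimate of the gap in free energy, usually to within 0.7 kcal/mol; a barrier by itself moves by 10.3 kcal/mol in the median, at least twice as far as a gap (0.3 kcal/mol); these numbers are on the change of the kind of energy alone, not on how true the harmonic treatment is.

For this pair the gap's move is 0.6 kcal/mol: within the 0.7 kcal/mol that covers eight cases of ten; the order of the two is called in electronic energy and too close to call in free energy.

How often such an estimate holds was counted on some computed cases of the class; for further cases it may hold less often.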